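What does this step do to its atoms, and how firmly can I quote a barrier for it?

Let's begin with what the drawing tells us about the groups on and next to the reacting atoms in `C/C=[CH:8]\[NH:4][C:6](=O)[OH:2]>>C/C=[CH:8]\[OH:2].O=[C:6]=[NH:4]`. C8 is an alkene carbon: it carries one hydrogen and N4, and its double bond runs to a carbon that carries the methyl group. N4 is a nitrogen with one hydrogen, bonded to C8 and C6. C6 is a carbonyl carbon: besides N4, it carries the doubly bonded oxygen and O2. O2 is a hydroxyl oxygen with its hydrogen. The reactant of this step is thus a carbamic acid with an alkenyl group on nitrogen, and its double bond is drawn cis, with the methyl group and N4 on the same side. Steps of two public data sets, computed anew, with the same pattern of forming, breaking and order-changing bonds between the same elements make up its class.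

Now take the bonds one at a time. C8-O2 forms, a new carbon-oxygen bond between the alkene carbon and the hydroxyl oxygen. N4-C8 breaks, and C6-O2 breaks as well, so two bonds are lost and one is made. N4-C6 rises to a double bond. The carbon-carbon double bond, the methyl group, the carbonyl oxygen and the hydrogens on N4 and O2 stand outside these changes. At the saddle point, the reacting atoms C8, N4, C6 and O2 form a ring of four atoms. Two molecules come out: `C/C=[CH:8]\[OH:2]`, an enol in which C8 now bears the hydroxyl group, cis to the methyl group, and `[NH:4]=[C:6]=O`, isocyanic acid, in which C6 is doubly bonded to N4 and to its oxygen.

Gas phase, electronic energies, barriers from the minimum at the reactant end of the path; the geometries come from B3LYP-D3(BJ)/def2-SVP. +0.2 kcal/mol: by so much this step's barrier moves from B3LYP/def2-SVP, 84.8 kcal/mol, to B3LYP-D3(BJ)/def2-SVP, 85.0 kcal/mol. The 143 steps of its class computed alike show -0.3 kcal/mol in the median for that change, eight of ten between -1.0 kcal/mol and +0.3 kcal/mol: this step lies inside that span. The class's median move, -0.3 kcal/mol, is small: what counts on a next step of this class computed alike is the allowance: the barrier at B3LYP/def2-SVP with the median added came within 0.7 kcal/mol of the barrier at B3LYP-D3(BJ)/def2-SVP in eight of ten or more of these steps. For this step too the sum came within the allowance: 84.5 kcal/mol, 0.5 kcal/mol from its barrier at B3LYP-D3(BJ)/def2-SVP; with nothing added the two barriers lie 0.2 kcal/mol apart; this step is itself among the 143 steps counted.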